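The groups on and next to the reacting atoms can be read straight off the drawing: `O=c1o[cH:5][cH:8][cH:2][cH:6]1.C[N:7](C)/[CH:10]=[CH:9]/C=O>>C[N:7](C)[C@H:10]1[C@H:6]2C(=O)O[C@H:5]([CH:8]=[CH:2]2)[C@@H:9]1C=O`. The step drawn here, read from left to right, is a Diels-Alder reaction of a 2-pyrone with an alkene. The pyrone is a six-membered ring in which the ring oxygen and a carbonyl group stand side by side. Its reacting carbons are C5, which carries the ring oxygen, and C6, which stands next to the carbonyl carbon. The alkene is an open chain: C10 carries the dimethylamino group through N7, and C9 carries a formyl group. On the right stands one molecule, a bridged bicyclic lactone. C6-C10 forms and C5-C9 forms, so C6 is joined to the carbon with the amino group and C5 to the carbon with the formyl group. The new six-membered carbon ring runs C5, C8, C2, C6, C10, C9, and the carbonyl carbon and ring oxygen now span C6 and C5 as a bridge. No bond breaks. C6-C2 drops to a single bond, C8-C5 drops to a single bond and C10-C9 drops to a single bond, while C2-C8 rises to a double bond. C5, C6, C9 and C10 are each bonded to four atoms, one of them hydrogen, and each is drawn with a fixed configuration. Geometries, harmonic frequencies and energies are all computed at B3LYP-D3(BJ)/def2-SVP in the gas phase; for both reaction energies the reactant side's energy is taken off the product side's: a difference between the separate, relaxed molecules of the two sides; throughout this class two molecules become one. This step has an electronic reaction energy of -8.0 kcal/mol; with zero-point energy it stands at -4.2 kcal/mol: a correction of +3.8 kcal/mol. Zero-point energy is what vibrations hold even at absolute zero; two molecules end as one, so free motion has turned into further vibrations, and the product side holds more zero-point energy. For the 22,029 computed steps of whatever class in which two molecules become one, the largest with 28 non-hydrogen atoms, around a median of +4.5 kcal/mol, four in five of the corrections lie from +3.4 kcal/mol to +5.6 kcal/mol; a step of an unknown class can go by this: add 4.5 kcal/mol to its electronic reaction energy, give or take 1.1 kcal/mol. That count is mostly of cycloadditions, though, and a whole class of any kind can lie outside its margin. +4.5 kcal/mol is the median correction of 317 counted steps of this one class; four in five of them lie from +4.1 kcal/mol to +4.9 kcal/mol; this step's own correction lies under that range. To estimate the reaction energy with zero-point energy of a further step of this class, add 4.5 kcal/mol to its electronic reaction energy and allow 0.4 kcal/mol (how far that range reaches from its median); what the margin covers is the correction's spread, not the error of a reaction energy. For this step the coarser estimate is -3.5 kcal/mol, the computed value -4.2 kcal/mol: 0.7 kcal/mol away, inside the coarser rule's margin of 1.1 kcal/mol. The class's rule yields -8.0 kcal/mol plus 4.5 kcal/mol, that is -3.5 kcal/mol, and leaves 0.7 kcal/mol to the computed -4.2 kcal/mol: outside the class's margin of 0.4 kcal/mol; on this step neither rule is the closer. For steps much like this one the more reliable ωB97M-V/def2-TZVP puts the electronic reaction energy about 6 kcal/mol lower than B3LYP-D3(BJ)/def2-SVP does, which would make it about -14 kcal/mol for this step.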